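Notes to self on the ring opening of `O[C:5]1=[CH:4][CH2:1][O:6][NH:3]1` to `[H]/[O+]=[C:5](\[CH:4]=[CH2:1])[NH:3][O-:6]`.

Start with what the drawing shows. The reactant is a five-membered ring. C1 is a methylene carbon, bonded to the ring oxygen O6 on one side and to C4 on the other. C4 carries one hydrogen and is drawn with a double bond to C5. C5 bears a hydroxyl group outside the ring and is bonded to N3, which carries a hydrogen and is itself bonded to O6. That closes the ring through a nitrogen-oxygen link. In the product the ring is open: C1-O6 breaks, and nothing new forms. C1-C4 rises to a double bond, so C1 ends as the terminal carbon of a vinyl group, and C5-C4 drops to a single bond. As drawn, O6 stays on N3 with a formal negative charge, and the oxygen outside the ring, still holding its hydrogen, has a double bond to C5 and a formal positive charge.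

Now the guesses made from the structures alone. The forecaster reasoned that the electron pair of the breaking bond would stay on O6 and that the pi bond would shift toward C1. It reasoned that the positive charge pushed onto C5 would be taken up by the hydroxyl oxygen and by N3. With no solvent around, the charge-separated product was expected to lie high above the neutral ring. The forecaster argued that the transition state would already have to build that charge separation, so the barrier should be large. Since the product was thought to lie so high, the transition state should look like it and come late. The forecaster pictured a single flow of electrons around one breaking bond, so the path should go through without a pause.

On to the calculation, walking from the ring toward the open chain. Conventions, once: energies are given in electronic energy at B3LYP-D3(BJ)/def2-SVP in the gas phase, unless something else is named, and a barrier is counted from the minimum at the reactant end of the path. Also, by bond order is meant the Wiberg bond order in the IAO basis.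

The bond to watch all the way is the one between the methylene carbon and the ring oxygen. Near the reactant end, 3% into the stretch of the path in which the bonds change, the electronic energy at B3LYP-D3(BJ)/def2-SVP in the gas phase stands at 4.7 kcal/mol above the minimum at the reactant end of the path; C1-O6 is 1.56 Å long (bond order 0.90).

Where does the top sit? According to the calculation, the transition state lies at 49% of the stretch of the path in which the bonds change. At the top the climb comes out as a barrier in electronic energy above the minimum at the reactant end of the path at B3LYP-D3(BJ)/def2-SVP in the gas phase that comes to 26.1 kcal/mol. A single-point refinement on the same geometry yields a barrier in electronic energy above the minimum at the reactant end of the path at ωB97M-V/def2-TZVP//B3LYP-D3(BJ)/def2-SVP in the gas phase that comes to 31.5 kcal/mol. On the height of the climb, the blind forecast of 40.0 kcal/mol for the barrier in electronic energy above the minimum at the reactant end of the path at B3LYP-D3(BJ)/def2-SVP in the gas phase lies 13.9 kcal/mol over the calculated value. The blind forecast that the transition state would be late does not hold: judged by how far the bond changes have come, the transition state is central.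

Next look at the far side of the hill, where the vinyl end and the oxygen on N3 are parting. Here, 97% into the stretch of the path in which the bonds change, the electronic energy at B3LYP-D3(BJ)/def2-SVP in the gas phase stands at 10.9 kcal/mol above the minimum at the reactant end of the path; C1-O6 is 2.43 Å long (bond order 0.17).

As to the profile of the path, the blind forecast that the path would run in one stage holds: the path runs in one stage.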